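The question is how far apart the barriers from two kinds of calculation on one set of geometries lie for the step `C=C[C:9]#[N+:6][O-:3].C[C:1](C)=[N:5]CC#N>>C=C[C:9]1=[N:6][O:3][C:1](C)(C)[N:5]1CC#N`, where this step stands in its class, and what to allow for on a next step of that class.

As drawn, a vinyl group sits on C9, two methyl groups sit on C1, and a methylene group carrying a cyano group sits on N5. As drawn, from left to right, this step is a 1,3-dipolar cycloaddition of a nitrile oxide to an imine.

In the nitrile oxide, C9 is triply bonded to N6, and O3 is singly bonded to N6. N6 carries a formal positive charge and O3 a formal negative charge. In the imine, C1 and N5 share a double bond. The remaining two bonds of C1 go to the methyl groups, so C1 has no hydrogen, and the one further bond of N5 goes to the methylene carbon.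

Two bonds form: C9-N5 joins the carbon of the nitrile oxide to the nitrogen of the imine, and O3-C1 joins the oxygen of the nitrile oxide to the imine carbon. At the saddle point, the reacting atoms C9, N6, O3, C1 and N5 form a ring of five atoms. The triple bond C9-N6 drops to a double bond, and N5-C1 drops to a single bond. N6-O3 is drawn as a single bond on both sides. The vinyl double bond and the cyano group stand outside the bonds that change.

The product has a new ring of five atoms and carries no formal charges. C1 now bears O3, N5 and both methyl groups, and N5 bears three single bonds, to C9, C1 and the methylene carbon.

Both barriers are electronic energies in the gas phase, counted from the separated molecules, on geometries from B3LYP-D3(BJ)/def2-SVP. This step's barrier is 13.3 kcal/mol at B3LYP/def2-SVP and 4.2 kcal/mol at B3LYP-D3(BJ)/def2-SVP: it moves by -9.1 kcal/mol. For that change the class's median is -7.6 kcal/mol over 50 steps computed alike; eight of ten lie between -9.2 kcal/mol and -5.6 kcal/mol; this step lies inside that span. In eight of ten or more of these steps the class's median, added to the barrier at B3LYP/def2-SVP, gave the barrier at B3LYP-D3(BJ)/def2-SVP to within 2.0 kcal/mol: on a next step of the class computed alike allow for that much. For this step the sum is 5.7 kcal/mol and the barrier at B3LYP-D3(BJ)/def2-SVP 4.2 kcal/mol: 1.5 kcal/mol apart, within the allowance; taken as it is, the barrier at B3LYP/def2-SVP misses that at B3LYP-D3(BJ)/def2-SVP by 9.1 kcal/mol; this step is one of the 50 steps counted.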